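What barrier and what reaction energy does the step below have at each of the available levels of theory, and what shift separates each level from the level of the geometry?

In `[CH:7]#[N+:9][O-:6].c1csc([CH:5]=[O:8])c1>>c1csc([C@@H:5]2[O:6][N:9]=[CH:7][O:8]2)c1`, C7 carries a single hydrogen and is drawn with a triple bond to N9; N9 bears the positive formal charge and is bonded to O6, which bears the negative one. In the other partner, C5 is the carbon of a formyl group: it carries a hydrogen, is double-bonded to O8, and is attached to a thiophene ring at the ring carbon next to sulfur. Two bonds form, C7-O8 and O6-C5. O8-C5 drops to a single bond, and C7-N9 is drawn as a double bond on the right. The thiophene ring stays as drawn, now hanging on C5 of a new five-membered ring of C5, O6, N9, C7 and O8.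

The step drawn here, read from left to right, is a 1,3-dipolar cycloaddition of a nitrile oxide to a carbonyl group.

At the saddle point the reacting atoms form a ring of five atoms. The saddle point and the minima on both sides were optimised at B3LYP-D3(BJ)/def2-SVP, and the other two levels are single points on those geometries. Three things are open. How high is the barrier at the level of the geometry? How far from that barrier, and in which direction, does each single point stand? What does each level give for the reaction energy?

Here the level is B3LYP-D3(BJ)/def2-SVP in the gas phase, energies are told in electronic energy and a barrier is measured from the separated molecules, save where something else is named. The step has a barrier of 14.5 kcal/mol at B3LYP-D3(BJ)/def2-SVP in the gas phase, in electronic energy, above the separated molecules. From one side of the arrow to the other, the calculation gives a reaction energy of -25.8 kcal/mol at B3LYP-D3(BJ)/def2-SVP in the gas phase, in electronic energy, between the separate, relaxed molecules of the two sides.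

What does another basis set on the same functional give? The single point at B3LYP-D3(BJ)/6-31G(d) yields a barrier of 12.7 kcal/mol at B3LYP-D3(BJ)/6-31G(d)//B3LYP-D3(BJ)/def2-SVP in the gas phase, in electronic energy, above the separated molecules. Set against B3LYP-D3(BJ)/def2-SVP, B3LYP-D3(BJ)/6-31G(d)//B3LYP-D3(BJ)/def2-SVP lowers the barrier, counted from the separated molecules, by 1.8 kcal/mol; both barriers are in electronic energy in the gas phase. The two sides of the step then stand at a reaction energy of -30.5 kcal/mol at B3LYP-D3(BJ)/6-31G(d)//B3LYP-D3(BJ)/def2-SVP in the gas phase, in electronic energy, between the separate, relaxed molecules of the two sides.

What remains is the level with another functional and another basis set, ωB97X-D/6-311+G(d,p). Its single point yields a barrier of 19.1 kcal/mol at ωB97X-D/6-311+G(d,p)//B3LYP-D3(BJ)/def2-SVP in the gas phase, in electronic energy, above the separated molecules. Set against B3LYP-D3(BJ)/def2-SVP, ωB97X-D/6-311+G(d,p)//B3LYP-D3(BJ)/def2-SVP raises the barrier, counted from the separated molecules, by 4.6 kcal/mol; both barriers are in electronic energy in the gas phase. For the whole step, the last entry is a reaction energy of -28.7 kcal/mol at ωB97X-D/6-311+G(d,p)//B3LYP-D3(BJ)/def2-SVP in the gas phase, in electronic energy, between the separate, relaxed molecules of the two sides.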